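The bonds to be made and broken can be read from the labels in `CC(C)Cc1cccc[c:5]1[C:9](=O)[N:7]=[N+:2]=[N-:6]>>CC(C)Cc1cccc[c:5]1[N:7]=[C:9]=O.[N:2]#[N:6]`. C5-N7 forms, C5-C9 breaks and N7-N2 breaks. C5 is a ring carbon, and the isobutyl group stands on the ring carbon next to it. On the left, C9 is bonded to C5, to an oxygen and to N7. On the right, C9 is bonded to the oxygen and to N7, and N7 is bonded to C5. C9-N7 rises to a double bond in `CC(C)Cc1ccccc1N=C=O`, and N2 and N6 leave as `N#N`.

The step drawn here, read from left to right, is a Curtius rearrangement.

The saddle point of this step and the minima on both sides were optimised at B3LYP-D3(BJ)/def2-SVP, and the other two levels are single points on those geometries. How high is the barrier from `CC(C)Cc1ccccc1C(=O)N=[N+]=[N-]`? How far does that number differ when the level changes, and in which direction? And what is the energy of the whole step, with the two molecules on the right counted apart?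

Unless something else is named, an energy here is an electronic energy at B3LYP-D3(BJ)/def2-SVP in the gas phase, and a barrier is counted from the reactant at its lowest located minimum. Start with what a change of level does to this one saddle point. In the calculation, set against B3LYP-D3(BJ)/def2-SVP, M06-2X/6-31G(d)//B3LYP-D3(BJ)/def2-SVP lowers the barrier, counted from the reactant at its lowest located minimum, by 2.7 kcal/mol, both in electronic energy in the gas phase. With the other single-point level, set against B3LYP-D3(BJ)/def2-SVP, PBE0-D3(BJ)/def2-SVP//B3LYP-D3(BJ)/def2-SVP raises the barrier, counted from the reactant at its lowest located minimum, by 4.8 kcal/mol, both in electronic energy in the gas phase.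

Now the barriers themselves. On the geometries optimised at B3LYP-D3(BJ)/def2-SVP, the saddle point's and those of the minima on both sides, the barrier in electronic energy above the reactant at its lowest located minimum in the gas phase comes to 37.4 kcal/mol at B3LYP-D3(BJ)/def2-SVP, 34.7 kcal/mol at M06-2X/6-31G(d) and 42.2 kcal/mol at PBE0-D3(BJ)/def2-SVP.

The energy of the whole step is a separate matter, and it is taken in the same order of levels. For the loss of `N#N` and the formation of `CC(C)Cc1ccccc1N=C=O`, the calculation gives a reaction energy of -46.5 kcal/mol in electronic energy between the separate, relaxed molecules of the two sides at B3LYP-D3(BJ)/def2-SVP in the gas phase. The single point named first brings a reaction energy of -52.1 kcal/mol in electronic energy between the separate, relaxed molecules of the two sides at M06-2X/6-31G(d)//B3LYP-D3(BJ)/def2-SVP in the gas phase. The remaining single point brings a reaction energy of -42.6 kcal/mol in electronic energy between the separate, relaxed molecules of the two sides at PBE0-D3(BJ)/def2-SVP//B3LYP-D3(BJ)/def2-SVP in the gas phase.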